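In `COc1cccc(-c2cc[c:8](-[c:6]3[n:3][o:2][c:1](=O)[o:4]3)cn2)c1>>COc1cccc(-c2cc[c:8]([N:3]=[C:6]=[O:4])cn2)c1.O=[C:1]=[O:2]`, one bond has to be made and three have to be broken. The step drawn here, read from left to right, is a loss of carbon dioxide from a dioxazolone to an isocyanate (the Lossen type). The new bond is C8-N3, and the bonds that are gone are C8-C6, N3-O2 and C1-O4. The reactant is a pyridine with two substituents para to each other. The ring carbon next to the pyridine nitrogen carries a phenyl ring, and that phenyl ring has a methoxy group meta to the link between the two rings. The other substituent is the dioxazolone, a five-membered ring of two carbons, two oxygens and one nitrogen. Its attachment point on the pyridine is C8, a ring carbon that bears no hydrogen and is separated from the pyridine nitrogen by one ring carbon. Within the dioxazolone, C6 is the carbon attached to C8 and has N3 and O4 as its ring neighbours. N3 is bonded to O2, and C1 lies between O2 and O4. C1 is a carbonyl carbon, and its exocyclic oxygen bears no label. The product side holds two neutral molecules, and the five labelled atoms of the old ring are divided between them. One molecule is the pyridyl isocyanate, which receives N3, C6 and O4: C8 now bears N3, N3 has C6 as its other neighbour, and C6-O4 rises to a double bond. The other molecule is carbon dioxide, built from C1, O2 and the unlabelled carbonyl oxygen, and O2-C1 rises to a double bond. Each reaction energy is taken between the separate, relaxed molecules of the two sides; the comparison is of electronic energies in the gas phase; one set of geometries, optimised at B3LYP-D3(BJ)/def2-SVP, serves both levels. This step's reaction energy is -39.7 kcal/mol at M06-2X/def2-TZVP and -38.1 kcal/mol at ωB97M-V/def2-TZVP; that is a shift of +1.6 kcal/mol. In this class, with 256 steps counted, shifts run from +1.4 kcal/mol to +1.9 kcal/mol in eight cases of ten, with a median of +1.6 kcal/mol; this step, one of those counted, lies inside that span. Given a further step of the class, add 1.6 kcal/mol to its reaction energy at M06-2X/def2-TZVP to estimate the one at ωB97M-V/def2-TZVP, give or take 0.3 kcal/mol, that span's farthest reach from its median; it is the shift's spread that the margin measures: how near either level comes to the true value is another matter. On this step -39.7 kcal/mol plus 1.6 kcal/mol gives -38.1 kcal/mol, which is the value computed at ωB97M-V/def2-TZVP to the tenth.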